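`C[C:4](=O)[NH:7]C[CH:2]=[CH2:1]`

Of C4-C1, N7-C2 and N7-C4, which bonds are made and which broken in `C[C:4](=O)[NH:7]C[CH:2]=[CH2:1]>>C[C:4](=O)[CH2:1][C@H:2]1C[NH:7]1`? The steps classed with this one are steps that start from one molecule, taken from two public data sets and computed anew; they share one pattern of bonds with it: a carbon-carbon bond forms, a carbon-nitrogen bond forms, a carbon-nitrogen bond breaks and a carbon-carbon double bond becomes a single bond. For the class it counts which bonds change and which of them share an atom, nothing else in the molecule; no member has more than 10 non-hydrogen atoms.

What is the starting molecule? It is an open-chain secondary amide. C4 is the carbonyl carbon, bearing a methyl group and a doubly bound oxygen. N7 bears one hydrogen and a methylene group, and that methylene group links it to C2. C2 and C1 are the two carbons of a terminal alkene: C2 bears one hydrogen, C1 bears two.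

Which bonds change? The amide bond N7-C4 breaks. C4-C1 forms, joining the carbonyl carbon to the alkene end. N7-C2 forms at the inner alkene carbon, and C2-C1 drops to a single bond.

What is new in the product? A three-membered ring, an aziridine, holds N7, C2 and the methylene carbon. C4 is now a ketone carbon, bearing the methyl group, the oxygen and C1. C1 is a methylene group that joins C4 to the ring. C2 bears one hydrogen and is a stereocentre as drawn. N7 bears one hydrogen and two ring carbons.

What shape do the reacting atoms take at the saddle point? There C4, C1, C2 and N7 form a ring of four atoms.

Electronic energies in the gas phase, barriers from the minimum at the reactant end of the path; both levels on geometries from B3LYP-D3(BJ)/def2-SVP. From B3LYP-D3(BJ)/def2-SVP to ωB97M-V/def2-TZVP this step's barrier goes from 74.2 kcal/mol to 73.0 kcal/mol: by -1.2 kcal/mol. Its class, 182 steps computed alike, has a median of -1.7 kcal/mol for that change, with eight of ten from -3.8 kcal/mol to +2.4 kcal/mol: this step lies inside that span. The class's median move, -1.7 kcal/mol, is smaller than the allowance, so it is the allowance that counts; for a next step of this class computed alike, add the class's median to its barrier at B3LYP-D3(BJ)/def2-SVP and allow 4.1 kcal/mol either way for the barrier at ωB97M-V/def2-TZVP: it held in eight of ten or more of these steps. This step's own barriers, 74.2 kcal/mol at B3LYP-D3(BJ)/def2-SVP and 73.0 kcal/mol at ωB97M-V/def2-TZVP, differ by 1.2 kcal/mol; with the median added the sum reads 72.5 kcal/mol and misses by 0.5 kcal/mol: within the allowance. The 182 steps counted include this step.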